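`C/[N+:8]([CH2-:3])=[CH:1]/C#N.C[C:6]#[CH:9]>>C[N:8]1[CH2:3][C:6](C)=[CH:9][C@@H:1]1C#N`

`C/[N+:8]([CH2-:3])=[CH:1]/C#N.Cl[C:6]#[CH:9]>>C[N:8]1[CH2:3][C:6](Cl)=[CH:9][C@H:1]1C#N`

The two reactions drawn here belong to one class: read from left to right, each is a 1,3-dipolar cycloaddition of an azomethine ylide to an alkyne.

One change separates the two drawings: the methyl member carries a methyl group on C6 of the alkyne, and the chloro member carries a chloro group there. That group sits directly on a reacting atom: C6 gains a bond. Everything else is common to both. The ylide is a three-atom chain of C3, N8 and C1: C3 is a methylene end with the formal negative charge, N8 bears the formal positive charge and a methyl group of its own, and C1 carries one hydrogen and a cyano group. The alkyne's other end, C9, carries a hydrogen. Two bonds form, C1-C9 and C3-C6, and none breaks. C9-C6, triple in the alkyne, is a double bond in the product, and C1-N8, double in the ylide, is a single bond there. Each product is a neutral five-membered ring of N8, C3, C6, C9 and C1, with the cyano group on C1 and the varied group on C6.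

The barriers are given in electronic energy, in the gas phase; either member's barrier starts from the separated molecules; two barriers that lie 1.0 kcal/mol or less apart count as too close to call; no structure is optimised anew for either level: the geometries are those of B3LYP-D3(BJ)/def2-SVP.

At M06-2X/def2-TZVP the barrier is 6.1 kcal/mol for the methyl member and 4.3 kcal/mol for the chloro member; the chloro member's is the lower by 1.8 kcal/mol.

The methyl member's barrier stands at 5.7 kcal/mol and the chloro member's at 3.7 kcal/mol at ωB97M-V/def2-TZVP; the gap is 2.0 kcal/mol, and the lower barrier is the chloro member's.

Set against M06-2X/def2-TZVP, ωB97M-V/def2-TZVP moves the methyl member's barrier by -0.4 kcal/mol and the chloro member's by -0.6 kcal/mol: the gap (the chloro member's barrier less the methyl member's) goes from -1.8 kcal/mol to -2.0 kcal/mol and so moves by 0.2 kcal/mol.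

Among 77 counted pairs that 77 reactions of the class form, a barrier's move has a median size of 0.6 kcal/mol, a gap's move one of 0.2 kcal/mol, and eight of ten gaps move by no more than 0.3 kcal/mol; counted over the 51 pairs whose gap is called at M06-2X/def2-TZVP: the same order at ωB97M-V/def2-TZVP in 45, the other order in none, too close to call in 6; this pair is among those counted.

For a further pair of this class, the gap at ωB97M-V/def2-TZVP is estimated as the gap at M06-2X/def2-TZVP, plus or minus 0.3 kcal/mol in eight cases of ten; a barrier by itself moves by 0.6 kcal/mol in the median, at least twice as far as a gap (0.2 kcal/mol); how true either level is lies outside these numbers.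

This pair's gap moves by 0.2 kcal/mol, within the allowance of 0.3 kcal/mol; the chloro member has the lower barrier at M06-2X/def2-TZVP and at ωB97M-V/def2-TZVP alike: the order holds.

How often such an estimate holds was counted on some computed cases of the class; for further cases it may hold less often.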